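`C[C:2](C)=[O+:1][O-:5].CC(C)CC[NH2:8]`

Two methyl groups sit on C2 of the carbonyl oxide `C[C:2](C)=[O+:1][O-:5]`, and an isopentyl group sits on N8 of the amine `CC(C)CC[NH2:8]`; the two molecules combine to give `CC(C)CC[NH:8][C:2](C)(C)[O:1][OH:5]`. As drawn, from left to right, this step is an addition of an N-H bond across a carbonyl oxide. In the carbonyl oxide, C2 is doubly bonded to O1. O1 carries a formal positive charge and is joined to the terminal oxygen O5, which carries a formal negative charge. C2 has three neighbours here: the two methyl carbons and O1. N8 of the amine bears two hydrogens, one of them named H8. The product is a hydroperoxide with no formal charges. Its C2 has four neighbours: the two methyl carbons, O1 and N8. Its N8 bears C2, the isopentyl group and one hydrogen. Two new bonds appear on the product side: C2-N8 forms between the carbon of the carbonyl oxide and the nitrogen of the amine, and O5-H8 forms at the terminal oxygen. One bond is gone: N8-H8 breaks, and H8 passes from N8 to O5. C2-O1 drops to a single bond. The comparison is of electronic energies in the gas phase; by reaction energy is meant the difference between the separate, relaxed molecules of the two sides; the two levels differ in how the energy is computed, not in the structures: the geometries are those of B3LYP-D3(BJ)/def2-SVP. The reaction energy of this step is -45.5 kcal/mol at M06-2X/def2-TZVP, -44.4 kcal/mol at ωB97M-V/def2-TZVP; the shift is +1.1 kcal/mol. Over 41 counted steps of this class, the same change of level shifts the reaction energy by +0.9 kcal/mol in the median, by +0.4 kcal/mol to +1.6 kcal/mol in eight of ten; this step is among those counted and lies inside that span. As to a further step of the class, the estimate of the reaction energy at ωB97M-V/def2-TZVP is the value at M06-2X/def2-TZVP plus 0.9 kcal/mol; 0.7 kcal/mol is the margin, that span's farthest reach from its median; that margin is on the change of level alone; a margin of more than half the median (0.7 kcal/mol on 0.9 kcal/mol) leaves the sign of the shift settled in eight cases of ten and its size open between +0.4 kcal/mol and +1.6 kcal/mol: what carries over is which way, not how far. This step by the rule: -45.5 kcal/mol plus 0.9 kcal/mol comes to -44.6 kcal/mol; the calculation at ωB97M-V/def2-TZVP has -44.4 kcal/mol, 0.2 kcal/mol away, inside the margin; if the 0.9 kcal/mol is left out, the gap comes to 1.1 kcal/mol.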